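`N#CC[CH2:4][CH2:8][O:9][CH:6]=[O:2]>>N#CC[CH:4]=[CH2:8].[O:9]=[CH:6][OH:2]`

`COC(=O)c1ccc([CH2:4][CH2:8][O:9][CH:6]=[O:2])cc1>>COC(=O)c1ccc([CH:4]=[CH2:8])cc1.[O:9]=[CH:6][OH:2]`

As drawn, from left to right, either reaction is an ester pyrolysis (syn elimination of an acid from a carboxylic or carbonic ester).

Both reactions start from a formate ester, and the working end of the molecule is the same in each. The formyl carbon C6 carries the carbonyl oxygen O2 and the ester oxygen O9. O9 is joined to the methylene carbon C8, and C8 is joined to C4, which carries the hydrogen H4. In the cyanomethyl member and the 4-(methoxycarbonyl)phenyl member alike, H4, C4, C8, O9, C6 and O2 are the reacting atoms, and at the transition state they form a ring of six atoms. H4-O2 forms. H4-C4 and C8-O9 break. C4-C8 rises to a double bond, O9-C6 rises to a double bond, and C6-O2 drops to a single bond. Each reaction gives formic acid and an alkene.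

One group is changed, and it sits directly on C4, a reacting atom. In the cyanomethyl member it is a methylene carrying a cyano group, and the alkene product has that methylene between C4 and the cyano group. In the 4-(methoxycarbonyl)phenyl member it is a benzene ring bonded to C4 through one ring carbon, with a methyl ester on the ring carbon straight across from it. The alkene product there is a styrene, with C4 and C8 as the vinyl group and the methyl ester still in place on the ring.

Every barrier below is an electronic energy in the gas phase; the geometries come from B3LYP-D3(BJ)/def2-SVP for both levels; both members' barriers are counted from the reactant at its lowest located minimum; which barrier is the lower is said only for gaps over 1.0 kcal/mol.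

For the cyanomethyl member the barrier at M06-2X/def2-TZVP is 56.8 kcal/mol, for the 4-(methoxycarbonyl)phenyl member it is 51.3 kcal/mol; the 4-(methoxycarbonyl)phenyl member's is the lower by 5.5 kcal/mol.

At ωB97M-V/def2-TZVP the barrier is 54.3 kcal/mol for the cyanomethyl member and 49.8 kcal/mol for the 4-(methoxycarbonyl)phenyl member, a gap of 4.5 kcal/mol with the 4-(methoxycarbonyl)phenyl member as the lower.

With the change of level the cyanomethyl member's barrier moves by -2.5 kcal/mol and the 4-(methoxycarbonyl)phenyl member's by -1.5 kcal/mol; taken as the 4-(methoxycarbonyl)phenyl member's barrier less the cyanomethyl member's, the gap is -5.5 kcal/mol at M06-2X/def2-TZVP and -4.5 kcal/mol at ωB97M-V/def2-TZVP, a move of 1.0 kcal/mol.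

Among 154 counted pairs that 164 reactions of the class form, 2.5 kcal/mol is the median size of a barrier's move and 0.3 kcal/mol that of a gap's; eight of ten gaps move by 0.8 kcal/mol or less; among the 100 pairs with a called gap at M06-2X/def2-TZVP the order is the same at ωB97M-V/def2-TZVP for 98, the other way round for none and too close to call for 2; this pair is one of those counted.

Should a further pair of this class come up, what the gap is at M06-2X/def2-TZVP serves as the estimate at ωB97M-V/def2-TZVP, and eight of ten stay within 0.8 kcal/mol of that; a barrier by itself moves by 2.5 kcal/mol in the median, at least twice as far as a gap (0.3 kcal/mol); none of these numbers says how accurate either level is.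

For this pair the gap's move is 1.0 kcal/mol: beyond the 0.8 kcal/mol that covers eight cases of ten; and the order stands: the lower barrier is the 4-(methoxycarbonyl)phenyl member's at M06-2X/def2-TZVP and at ωB97M-V/def2-TZVP.

How often such an estimate holds was counted on some computed cases of the class; for further cases it may hold less often.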